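Take the bonds that have to be made and broken in `C[N+:1](=[CH2:4])[N-:8]C(=O)C(F)(F)F.CC(=O)[C:6]#[CH:7]>>CC(=O)[C:6]1=[CH:7][CH2:4][N:1](C)[N:8]1C(=O)C(F)(F)F`. The step drawn here, read from left to right, is a 1,3-dipolar cycloaddition of an azomethine imine to an alkyne. Which atoms do you join? Two bonds form, C4-C7 and N8-C6. And what breaks? No pair of atoms comes apart: C4-N1 drops to a single bond, and C7-C6, drawn triple in the alkyne, is drawn double in the product. Look at the azomethine imine. N1 bears a methyl group and a formal positive charge, and its double bond runs to C4, a methylene end with two hydrogens. N8, its other neighbour, bears a formal negative charge and the trifluoroacetyl group, with three fluorines on the carbon beyond the carbonyl. What about the alkyne? C7 is the terminal carbon and carries one hydrogen, while C6 carries the acetyl group, a carbonyl with a methyl group on it. What do you get? A five-membered ring of N1, N8, C6, C7 and C4 closes. Where are the formal charges in the product? It is drawn with none: N1 and N8 each have three single bonds. The two acyl groups stand on neighbouring ring atoms, N8 and C6, and C4 is a ring methylene between N1 and C7. A solvent model enters by single points alone, on the geometries optimised in the gas phase; the zero of every barrier is the separated molecules; barriers are told in electronic energy, at B3LYP-D3(BJ)/def2-SVP. This step's barrier stands at 9.6 kcal/mol in a conductor-like polarizable continuum model of acetonitrile and at 8.9 kcal/mol in the SMD (solvation model based on density) continuum model of acetonitrile, a shift of -0.7 kcal/mol with the change of model. With 207 steps of this class counted, this change of model moves the barrier by -0.7 kcal/mol in the median; -1.3 kcal/mol to -0.3 kcal/mol covers eight of ten steps; this step is one of the counted; it lies within that span. For a further step that belongs to this class, the barrier in the conductor-like model of acetonitrile less 0.7 kcal/mol serves as the estimate of the one in the SMD model of acetonitrile, plus or minus 0.6 kcal/mol, the farthest that the span runs from its median; the margin is as wide as the shift scatters in the class and says nothing of a model's accuracy; with 0.6 kcal/mol of margin on 0.7 kcal/mol, eight cases of ten share the sign of the shift, while its size runs from -1.3 kcal/mol to -0.3 kcal/mol. Put to this step, the rule gives 9.6 kcal/mol less 0.7 kcal/mol, or 8.9 kcal/mol: to the tenth the barrier computed in the SMD model of acetonitrile; with nothing taken off the gap would be 0.7 kcal/mol.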